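The reactant `CC(=O)N(C)[C:2]1=[C:7](C#N)[C:3](=[O:8])[C:5](=[O:4])[O:1]1` is a five-membered ring with one oxygen in it. O1 links C2 to C5, and C5 carries the carbonyl oxygen O4. C5 is joined to C3, which carries the carbonyl oxygen O8. C3 is joined to C7, which bears a cyano group, and C7 is double-bonded to C2. Outside the ring, C2 bears a nitrogen with a methyl group and an acetyl group on it. With labels on the reacting atoms, the step reads `CC(=O)N(C)[C:2]1=[C:7](C#N)[C:3](=[O:8])[C:5](=[O:4])[O:1]1>>CC(=O)N(C)[C:2]([C:7](C#N)=[C:3]=[O:8])=[O:1].[C-:5]#[O+:4]`. The step drawn here, read from left to right, is a loss of carbon monoxide from a furan-2,3-dione to an alpha-oxoketene. Two bonds break, O1-C5 and C5-C3, and C5 leaves with O4 as carbon monoxide. In the same step C7-C2 drops to a single bond. C3-C7 rises to a double bond, O1-C2 rises to a double bond, and C5-O4 rises to a triple bond.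

The forecaster reasoned that C5-C3 should be weakened by the adjacent carbonyl groups and should lengthen first. It thought that the lone pair of O1 would keep leaning toward C5 and that O1-C5 would let go only once the carbon-carbon bond had largely separated. The forecaster pictured that cleavage as a distinct later event and expected two recognizable stages of bond-breaking. The forecaster expected the transition state roughly midway along the path, with the carbon-carbon bond well stretched and the carbon-oxygen bond still largely intact. The forecaster assumed that the nitrogen on C2 would help O1 release C5 and that the cyano group would stabilise the forming ketene; it judged the barrier accordingly.

What follows is electronic energy at B3LYP-D3(BJ)/def2-SVP in the gas phase, with each barrier counted from the minimum at the reactant end of the path, wherever nothing else is named. The charges are IAO charges and the bond orders are of Wiberg's kind, in the IAO basis.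

Take C5 with its bonds to O1 and C3: the point at 24% of the stretch of the path in which the bonds change has an electronic energy at B3LYP-D3(BJ)/def2-SVP in the gas phase of 18.9 kcal/mol above the minimum at the reactant end of the path, with 1.86 Å for O1-C5 (bond order 0.45), 1.69 Å for C5-C3 (0.75). In what sequence do O1-C5 and C5-C3 change? The blind forecast that C5-C3 would change before O1-C5 along the path does not hold: along the path O1-C5 changes before C5-C3. In the calculation, O1-C5 reaches half of its change at 23% of the stretch of the path in which the bonds change, and C5-C3 reaches half of its change at 46% of that stretch. Turning to the shape of the path: the blind forecast that the path would run in two stages does not hold: the path runs in one stage.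

Staying with O1-C5 and C5-C3, the point at 54% of the stretch of the path in which the bonds change has an electronic energy at B3LYP-D3(BJ)/def2-SVP in the gas phase of 27.2 kcal/mol above the minimum at the reactant end of the path, with 2.17 Å for O1-C5 (bond order 0.18), 2.10 Å for C5-C3 (0.33). The point at 54% of that stretch is not the path's end: its energy stands 9.3 kcal/mol above the minimum at the product end of the path. The step has a reaction energy that comes to 17.9 kcal/mol between the minima at the two ends of the path, in electronic energy at B3LYP-D3(BJ)/def2-SVP in the gas phase.

Where does the transition state lie? 54% of the stretch of the path in which the bonds change lies before the transition state. Measured by the breaking bonds, the blind forecast that the transition state would be central does not hold: at the transition state the two breaking bonds stand, on average, at 72% of their change in bond order; under 40% counts as early and over 60% as late, so it is late; the per cent of the stretch measures something else, the place on the way. At that saddle point, at the transition state, O1-C5 is further along than C5-C3.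

How high is the climb? The calculation gives a barrier of 24.3 kcal/mol above the minimum at the reactant end of the path, in electronic energy at ωB97M-V/def2-TZVP//B3LYP-D3(BJ)/def2-SVP in the gas phase. For the optimised path itself it has a barrier of 27.2 kcal/mol above the minimum at the reactant end of the path, in electronic energy at B3LYP-D3(BJ)/def2-SVP in the gas phase. The blind forecast of 30.0 kcal/mol for the barrier in electronic energy above the minimum at the reactant end of the path at B3LYP-D3(BJ)/def2-SVP in the gas phase was 2.8 kcal/mol too high. On the same geometries the more reliable ωB97M-V/def2-TZVP gives this step a reaction energy of +9.7 kcal/mol.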